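On seeing the two structures, the forecaster pictured a cycloaddition in which a three-atom unit closes onto an alkene. It reasoned that only pi bonds would have to be given up. It therefore expected a single transition state with no intermediate between the reactants and the ring.

The drawn structures set the frame. For the naming used below, partner A is `[O-:6][N+:3]#[C:1]c1ccc(F)cc1`, which bears C1, N3 and O6, and partner B is `[CH2:2]=[C:4](C)Cl`, which bears C2 and C4. In the whole labelled reaction, `Fc1ccc([C:1]#[N+:3][O-:6])cc1.C[C:4](Cl)=[CH2:2]>>C[C@:4]1(Cl)[O:6][N:3]=[C:1](c2ccc(F)cc2)[CH2:2]1`, the bond C1-C2 forms and the bond O6-C4 forms. The product `C[C@@:4]1(Cl)[CH2:2][C:1](c2ccc(F)cc2)=[N:3][O:6]1` holds a ring of five atoms as drawn. C4 carries a methyl group and a chlorine atom, C2 is a methylene end, and C1 carries the fluorophenyl group.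

On the two new bonds, the forecaster reasoned that the methylene carbon should be the more nucleophilic and more accessible end of the alkene. It thought that the carbon end of the three-atom unit would be the electrophilic one, so that the carbon-carbon contact would be the shorter of the two at the saddle point. The approach of oxygen to the substituted carbon was expected to be slowed by the two groups there and by a weaker orbital match, so the forecaster expected the carbon-oxygen contact to be the longer one.

On the barrier, the forecaster argued that the chlorine and the methyl group would each help one end of the alkene, and that the alkene should therefore be reasonably reactive. It assumed that the fluorophenyl group would matter little for the height of the climb. It also assumed that the complex of the two molecules would already lie below the separated molecules, and it guessed the barrier from that complex on those grounds.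

On the position of the transition state, the forecaster reasoned that both forming bonds would still be long and that the reaction should release much energy. It concluded that the transition state would be central.

The geometry comes first among the computed results. The reacting atoms form a ring of five atoms at the saddle point, and the optimised structure has C1-C2 measuring 2.19 Å at the transition state. For this carbon-carbon distance, the forecast of 2.15 Å for C1-C2 was 0.04 Å too short, which counts as a hit. The other closing contact appears as O6-C4 measuring 2.41 Å. The forecast of 2.45 Å for O6-C4 was 0.04 Å too long, which counts as a hit. For reference, the finished ring has C1-C2 measuring 1.51 Å at the product end of the path and O6-C4 measuring 1.41 Å.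

The height of the climb needs a convention before any value is quoted: energies are given in electronic energy at ωB97M-V/def2-TZVP//B3LYP-D3(BJ)/def2-SVP in the gas phase, unless something else is named, and a barrier is counted from the complex of the two partners. A first figure to quote is a 10.0 kcal/mol barrier in electronic energy above the separated molecules at B3LYP-D3(BJ)/def2-SVP in the gas phase. That figure can be set beside the cost of deforming each molecule, where the electronic distortion energy of partner B at B3LYP-D3(BJ)/def2-SVP in the gas phase, 5.1 kcal/mol, is smaller than that of partner A, 18.1 kcal/mol. Against these costs the calculation places an electronic interaction energy of -13.3 kcal/mol between the two distorted partners at the transition state at B3LYP-D3(BJ)/def2-SVP in the gas phase. The optimised path then yields a 20.1 kcal/mol barrier in electronic energy above the complex of the two partners at ωB97M-V/def2-TZVP//B3LYP-D3(BJ)/def2-SVP in the gas phase. As to that quantity, the blind forecast of 14.5 kcal/mol for the barrier in electronic energy above the complex of the two partners at ωB97M-V/def2-TZVP//B3LYP-D3(BJ)/def2-SVP in the gas phase was 5.6 kcal/mol too low. The step ends with a reaction energy of -48.6 kcal/mol in electronic energy between the minima at the two ends of the path at ωB97M-V/def2-TZVP//B3LYP-D3(BJ)/def2-SVP in the gas phase.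

The remaining question is how far the bonding has changed at the saddle point. For what comes next, charges are IAO charges and bond orders are Wiberg bond orders in the IAO basis, at B3LYP-D3(BJ)/def2-SVP. In the computed bond orders, C1-C2 has made 31% of its change in bond order at the transition state, and O6-C4 has made 18% of its change in bond order. On average the two forming bonds stand at 25% of their change in bond order. The bonds already present in the two molecules appear as C1-N3 with a bond order of 2.05, C2-C4 with a bond order of 1.62 and O6-N3 with a bond order of 1.42. Concerning the place of the saddle point along the path, the blind forecast that the transition state would be central does not hold: this is an early transition state.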